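`FC(F)(F)Oc1cc[n:4][c:1]([N:8]=[N+:7]=[N-:2])c1`

We start with what the drawing gives us: an azide group on C1, with C1 bonded to the ring nitrogen N4. N8 is attached to C1, N7 is the central azide nitrogen and N2 is the terminal one. The trifluoromethoxy group stands on the ring carbon para to N4. Let us write the whole step on the board: `FC(F)(F)Oc1cc[n:4][c:1]([N:8]=[N+:7]=[N-:2])c1>>FC(F)(F)Oc1cc[n:4]2[n:2][n:7][n:8][c:1]2c1`.

The step drawn here, read from left to right, is an azide-tetrazole ring closure.

Reading the drawing from left to right, N4-N2 forms and no bond breaks. The product carries a five-membered ring fused to the six-membered ring.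

Now let us follow the forecaster. The forecaster reasoned that N4 would attack N2 as the nucleophile. One would expect the price of reaching the transition state to lie in bending the azide, turning N2 toward N4 and partly disturbing the six-membered ring. The forecaster argued that the trifluoromethoxy group would pull electron density from N4 and raise the barrier. For the two ends of the step, the forecaster reasoned that the new ring would bring a gain and that the azide and the six-membered ring would each give something up. It expected a downhill step, with the same group working against it.

We need a number now, and first we fix our terms: barriers are counted from the reactant at its lowest located minimum; unless something else is named they are given in electronic energy, in the gas phase, at ωB97M-V/def2-TZVP//B3LYP-D3(BJ)/def2-SVP. How high is the saddle point between these two structures? The calculation gives a barrier of 20.4 kcal/mol in electronic energy above the reactant at its lowest located minimum at ωB97M-V/def2-TZVP//B3LYP-D3(BJ)/def2-SVP in the gas phase. The blind forecast of 22.0 kcal/mol for the barrier in electronic energy above the reactant at its lowest located minimum at ωB97M-V/def2-TZVP//B3LYP-D3(BJ)/def2-SVP in the gas phase lies 1.6 kcal/mol over the calculated value and counts as a hit.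

Let us go through the kinds of energy, starting from that bare electronic energy. Zero-point energy brings us to a barrier of 19.9 kcal/mol in electronic energy with zero-point energy above the reactant at its lowest located minimum at ωB97M-V/def2-TZVP//B3LYP-D3(BJ)/def2-SVP in the gas phase. Enthalpy comes next, at a barrier of 19.3 kcal/mol in enthalpy above the reactant at its lowest located minimum at ωB97M-V/def2-TZVP//B3LYP-D3(BJ)/def2-SVP in the gas phase.

The free energy of activation is the free energy needed to bring the reactant to the transition state. Here we write down a barrier of 20.8 kcal/mol in free energy (harmonic, 1 atm) above the reactant at its lowest located minimum at ωB97M-V/def2-TZVP//B3LYP-D3(BJ)/def2-SVP in the gas phase. Turning to the low modes, we arrive at a barrier of 20.6 kcal/mol in free energy (low modes after Grimme, 1 atm) above the reactant at its lowest located minimum at ωB97M-V/def2-TZVP//B3LYP-D3(BJ)/def2-SVP in the gas phase. The standard state is the remaining switch on our board, and for the harmonic treatment we note a barrier of 20.8 kcal/mol in free energy (harmonic, 1 M) above the reactant at its lowest located minimum at ωB97M-V/def2-TZVP//B3LYP-D3(BJ)/def2-SVP in the gas phase. Beside it we put a barrier of 20.6 kcal/mol in free energy (low modes after Grimme, 1 M) above the reactant at its lowest located minimum at ωB97M-V/def2-TZVP//B3LYP-D3(BJ)/def2-SVP in the gas phase.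

Now we keep the geometries and change the level. The barrier in electronic energy above the reactant at its lowest located minimum in the gas phase, always with the saddle point and the minima on both sides as optimised at B3LYP-D3(BJ)/def2-SVP, comes to 21.1 kcal/mol at B3LYP-D3(BJ)/def2-SVP, 18.3 kcal/mol at B3LYP-D3(BJ)/6-31G(d), 21.0 kcal/mol at B3LYP-D3(BJ)/def2-TZVP, 22.2 kcal/mol at ωB97X-D/def2-TZVP and 20.4 kcal/mol at ωB97M-V/def2-TZVP. Taking the geometry's own level as our reference, going from B3LYP-D3(BJ)/def2-SVP to B3LYP-D3(BJ)/6-31G(d)//B3LYP-D3(BJ)/def2-SVP, in electronic energy in the gas phase, lowers the barrier, counted from the reactant at its lowest located minimum, by 2.8 kcal/mol. On the next line of the board, going from B3LYP-D3(BJ)/def2-SVP to B3LYP-D3(BJ)/def2-TZVP//B3LYP-D3(BJ)/def2-SVP, in electronic energy in the gas phase, moves the barrier, counted from the reactant at its lowest located minimum, by 0.1 kcal/mol, which counts as about the same. Our third line says that going from B3LYP-D3(BJ)/def2-SVP to ωB97X-D/def2-TZVP//B3LYP-D3(BJ)/def2-SVP, in electronic energy in the gas phase, raises the barrier, counted from the reactant at its lowest located minimum, by 1.1 kcal/mol.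

The step ends at `FC(F)(F)Oc1ccn2nnnc2c1`. We find a reaction energy of -2.7 kcal/mol in electronic energy between the minima at the two ends of the path at ωB97M-V/def2-TZVP//B3LYP-D3(BJ)/def2-SVP in the gas phase. We also find a reaction energy of 2.9 kcal/mol in electronic energy between the minima at the two ends of the path at B3LYP-D3(BJ)/def2-SVP in the gas phase. We add a reaction energy of -2.7 kcal/mol in electronic energy between the separate, relaxed molecules of the two sides at ωB97M-V/def2-TZVP//B3LYP-D3(BJ)/def2-SVP in the gas phase. The blind forecast of -4.0 kcal/mol for the reaction energy in electronic energy between the separate, relaxed molecules of the two sides at ωB97M-V/def2-TZVP//B3LYP-D3(BJ)/def2-SVP in the gas phase lies 1.3 kcal/mol under the calculated value and counts as a hit.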